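`CCS[C@:1](C)([N@@H+:5](Cc1ccc([N+](=O)[O-])cc1)[C@H]1CCN(Cc2ccccc2)C1)[O-:3].c1cc[nH:7][c:2](=[O:8])c1`

Study note to self, on one step only. In the substrate, C1 carries a sulfur with its ethyl group, a methyl group, O3 with a formal negative charge, and N5 with a formal positive charge. N5 bears H5, a nitrobenzyl group and a ring carbon of the benzyl-substituted pyrrolidine. The pyridone brings H7 on its ring nitrogen N7 and the carbonyl oxygen O8 on C2, and C2 is bonded to N7. As drawn: `CCS[C@:1](C)([N@@H+:5](Cc1ccc([N+](=O)[O-])cc1)[C@H]1CCN(Cc2ccccc2)C1)[O-:3].c1cc[nH:7][c:2](=[O:8])c1>>CCS[C@:1](C)([N:5](Cc1ccc([N+](=O)[O-])cc1)[C@H]1CCN(Cc2ccccc2)C1)[OH:3].c1cc[n:7][c:2]([OH:8])c1`. OrbMol v2, a neural network potential, gave the structures and energies.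

In kind, the step is a proton relay through 2-pyridone that turns a zwitterionic tetrahedral adduct into the neutral one.

Which bonds have to change? Two bonds form, O3-H7 and H5-O8, and two break, N5-H5 and N7-H7. In the products O3 carries the former H7, N5 is neutral, O8 carries the former H5 and N7 bears no hydrogen.

What should that cost, judging from the structures alone? The forecaster reasoned that separated charges on adjacent centres should be very costly. It reasoned that neutralising them should release a great deal of energy. The forecaster assumed that little heavy-atom reorganisation should be needed. It expected an early transition state lying slightly above the reactants.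

And the shape of that transition state? The forecaster reasoned that O3 should be the strongest driver, so H7 should move first. N7-H7 should be clearly stretched at the transition state. The forecaster thought H5 should lag, because O8 should only turn strongly basic once N7 had lost its proton. H5-O8 should be a long and partly formed contact, with H5 remaining closer to N5.

Now the geometries. The optimised structures give N5-H5 measuring 1.05 Å at the reactant end of the path and N7-H7 measuring 1.06 Å. On the far side stand O3-H7 measuring 0.99 Å at the product end of the path and H5-O8 measuring 0.99 Å. The saddle point shows O3-H7 at 1.16 Å and H5-O8 at 1.52 Å and N5-H5 at 1.09 Å and N7-H7 at 1.33 Å at the transition state. The forecast of 1.25 Å for N7-H7 is 0.08 Å shorter than the calculated value and counts as a hit. The forecast of 1.45 Å for H5-O8 is 0.07 Å shorter than the calculated value and counts as a hit.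

GFN2-xTB supplied the Wiberg bond orders. How far has each bond changed at the saddle point? Around H7 the calculation has an O3-H7 bond order of 0.50 at the transition state and an N7-H7 bond order of 0.37. Around H5 the same structure has an N5-H5 bond order of 0.71 and an H5-O8 bond order of 0.17. The two carbon-oxygen bonds complete the set, with a C1-O3 bond order of 1.18 and an O8-C2 bond order of 1.40.

How high is the climb? Unless something else is named, barriers are counted from the minimum at the reactant end of the path and given in electronic energy, in the gas phase, from OrbMol v2; at that end the molecules lie together as one complex. This step has a barrier that comes to 2.8 kcal/mol. Only one starting conformer was followed. The blind forecast of 2.5 kcal/mol for the barrier lies 0.3 kcal/mol under the calculated value and counts as a hit. Reactants and products differ by a reaction energy that comes to -5.2 kcal/mol between the minima at the two ends of the path. The energy of the saddle point was lowered by three tenths of a kcal/mol, a correction fitted to DFT for this class. The potential stands in for ωB97M-V/def2-TZVPD.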